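Study notes, one step; drawing first: `C[C@H](C(F)F)[CH:6]=[O+:8][BH3-:4]>>C[C@H](C(F)F)[CH2:6][O:8][BH2:4]`. C6 carries one hydrogen and sits next to a stereocentre that bears a methyl group and a difluoromethyl group. O8 is double-bonded to C6 and single-bonded to B4, with a formal plus on O8 and a formal minus on B4. B4 carries three hydrogens, H4 among them.

The step drawn here, read from left to right, is a hydride shift from boron to carbon in the Lewis adduct of a borane and a carbonyl compound.

So what has to change? H4-C6 forms and B4-H4 breaks, and C6-O8 drops to a single bond. In the product, C6 holds two hydrogens and boron stays on O8.

Before any numbers, the reasoning from the drawing alone. The forecaster reasoned that the borane bound at O8 would activate C6 toward attack by a hydrogen from boron. It reasoned that the difluoromethyl group would pull electron density through the chain and make C6 readier to accept that hydrogen. The forecaster concluded that the barrier above the complex should be set by this activation and by a geometry already preorganised. The forecaster pictured H4 moving inside a ring of B4, O8, C6 and itself. It reasoned that this ring would keep H4 close to both partners and that B4-H4 would stretch only moderately. It expected H4-C6 to be still long at the saddle point. Going by bond orders, the forecaster judged that the breaking B4-H4 would be further along than the forming H4-C6.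

Now the saddle point. The optimised structure has 2.08 Å for H4-C6 and 1.24 Å for B4-H4 at the transition state. For comparison, the two ends of the path have a B4-H4 distance of 1.22 Å at the reactant end of the path and an H4-C6 distance of 1.10 Å at the product end of the path. The blind forecast of 1.45 Å for H4-C6 at the transition state was 0.63 Å too short. On the boron side, the forecast of 1.40 Å for B4-H4 was 0.16 Å too long.

Next, bond orders: the charges are IAO charges and the bond orders are of Wiberg's kind, in the IAO basis, at B3LYP-D3(BJ)/def2-SVP. How far has each bond come by the saddle point? H4-C6 has made 7% of its change in bond order at the transition state, and B4-H4 has made 11% of its change in bond order. The blind forecast that B4-H4 would be further along than H4-C6 at the transition state does not hold: B4-H4 and H4-C6 are about equally far along at the transition state. The calculation also gives a synchronicity of 0.76 at the transition state. At the saddle point, the two bonds to O8 stand at C6-O8 with a bond order of 1.54 at the transition state and B4-O8 with a bond order of 0.54. This is an early transition state. Along the path the bonds change in one stage.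

Only now the height of the climb. Barriers are counted from the reactant at its lowest located minimum; unless something else is named they are given in electronic energy, in the gas phase, at ωB97M-V/def2-TZVP//B3LYP-D3(BJ)/def2-SVP. In the calculation, with the saddle point and the minima on both sides kept as optimised at B3LYP-D3(BJ)/def2-SVP, the barrier in electronic energy above the reactant at its lowest located minimum in the gas phase comes to 15.4 kcal/mol at B3LYP-D3(BJ)/def2-SVP, 15.7 kcal/mol at B3LYP/6-31G(d), 14.4 kcal/mol at B3LYP-D3(BJ)/def2-TZVP, 13.9 kcal/mol at M06-2X/def2-TZVP and 13.6 kcal/mol at ωB97M-V/def2-TZVP. For the height itself, the blind forecast of 10.0 kcal/mol for the barrier in electronic energy above the reactant at its lowest located minimum at ωB97M-V/def2-TZVP//B3LYP-D3(BJ)/def2-SVP in the gas phase was 3.6 kcal/mol too low. Then the medium: going from the gas phase to the SMD (solvation model based on density) continuum model of toluene at B3LYP-D3(BJ)/def2-SVP, in electronic energy, raises the barrier, counted from the reactant at its lowest located minimum, by 1.9 kcal/mol. With the other continuum liquid, going from the gas phase to the SMD (solvation model based on density) continuum model of acetonitrile at B3LYP-D3(BJ)/def2-SVP, in electronic energy, raises the barrier, counted from the reactant at its lowest located minimum, by 4.5 kcal/mol.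

And where does the step end? The calculation has a reaction energy of -41.8 kcal/mol in electronic energy between the separate, relaxed molecules of the two sides at ωB97M-V/def2-TZVP//B3LYP-D3(BJ)/def2-SVP in the gas phase.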